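What sits on and next to the reacting atoms can be read from the drawing: `CO[C:7](C)=[C:9]=O.CC(F)=[C:8]=[O:3]>>CO[C@:7]1(C)[C:9](=O)[O:3]/[C:8]1=C(\C)F`.

The step drawn here, read from left to right, is a [2+2] cycloaddition of two ketenes to a 4-alkylidene beta-lactone (the diketene type).

Which molecule brings which atoms? The left-hand molecule, `CO[C:7](C)=[C:9]=O`, is a ketene with a methoxy group and a methyl group on C7. C7 is double-bonded to C9, and the other double bond of C9 goes to an oxygen that carries no label. The right-hand molecule, `CC(F)=[C:8]=[O:3]`, is also a ketene. Its central carbon is C8, double-bonded on one side to O3 and on the other to an unlabelled carbon that bears a fluorine atom and a methyl group.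

Which atoms become joined? Two bonds form, and each links the two molecules. C7-C8 forms between the substituted end carbon of the left-hand ketene and the central carbon of the right-hand ketene. C9-O3 forms between the central carbon of the left-hand ketene and the oxygen of the right-hand ketene.

What becomes of the double bonds already present? C7-C9 drops to a single bond, and C8-O3 drops to a single bond. As drawn, the unlabelled oxygen keeps its double bond to C9, and C8 keeps its double bond to the carbon with the fluorine atom and the methyl group.

What is new in the product, `CO[C@:7]1(C)[C:9](=O)[O:3]/[C:8]1=C(\C)F`? It has a four-membered ring of C7, C9, O3 and C8. C7 is now a stereocentre with its methoxy and methyl groups, C9 is a ring carbonyl carbon bonded to O3, and C8 bears the double bond outside the ring, drawn with a defined configuration.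

B3LYP-D3(BJ)/def2-SVP, gas phase, for energies, geometries and harmonic frequencies alike; in this class two molecules meet at the saddle point, and both barriers count from the separated molecules. The energy that vibrations keep at absolute zero, the zero-point energy, differs between starting point and saddle point: that difference is added. In electronic energy 2.5 kcal/mol, with zero-point energy 3.6 kcal/mol: this reaction's correction comes to +1.1 kcal/mol. In the 272 reactions counted for this class the median correction is +1.3 kcal/mol, four in five from +0.8 kcal/mol to +1.9 kcal/mol. For a further reaction of the class: its electronic barrier plus 1.3 kcal/mol, margin 0.6 kcal/mol: enough in at least four of five counted reactions. For this reaction the sum is 3.8 kcal/mol, the computed barrier 3.6 kcal/mol: a gap of 0.2 kcal/mol, inside the margin.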